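I make molecules for a living, so I read a step like this from the drawing outward. Start at the reactant end of the path, with every bond still as drawn: `[CH:3]#[N+:1][O-:8].FC(F)(F)[N:2]=[CH2:6]>>FC(F)(F)[N:2]1[CH:3]=[N:1][O:8][CH2:6]1`. As drawn, from left to right, this step is a 1,3-dipolar cycloaddition of a nitrile oxide to an imine.

The left-hand molecule is a short chain of three heavy atoms. C3 carries one hydrogen and is triple-bonded to N1, and N1 is joined to O8, with a formal plus charge on N1 and a formal minus charge on O8. The other molecule has the trifluoromethyl group on N2, and N2 is double-bonded to the methylene carbon C6.

On the right, these atoms sit in one five-membered ring, in the order N2, C3, N1, O8, C6, with C6 joined back to N2. The drawing on that side carries no formal charges. Two new bonds form, C3-N2 and O8-C6. N2-C6 drops to a single bond. C3-N1 is drawn triple on the left and double on the right. The trifluoromethyl group stays on N2, C6 keeps its two hydrogens and C3 keeps its one.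

Anyone planning this reaction wants to know where the hard part of the path sits and what it costs. Two ground rules come with the numbers. Unless something else is named, an energy here is an electronic energy at B3LYP-D3(BJ)/def2-SVP in the gas phase, and a barrier is counted from the complex of the two partners. Charges are IAO charges and bond orders are Wiberg bond orders in the IAO basis.

On the way up, look at the gap between C3 and N2 and the gap between O8 and C6. 26% into the stretch of the path in which the bonds change, the electronic energy at B3LYP-D3(BJ)/def2-SVP in the gas phase stands at 13.8 kcal/mol above the complex of the two partners; C3-N2 is 2.21 Å long (bond order 0.20), O8-C6 is 2.28 Å long (0.20).

Where does the transition state lie? The transition state comes at 35% of the stretch of the path in which the bonds change.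

How far have the two forming bonds come at that point? The two forming bonds have made 28% of their change in bond order at the transition state, on average: by that measure (under 40% early, over 60% late) it is early; where it lies on the way, in per cent of the stretch, is another measure.

How high is the transition state? The calculation gives a barrier in electronic energy above the complex of the two partners at B3LYP-D3(BJ)/def2-SVP in the gas phase that comes to 14.8 kcal/mol. Right beside it stands a barrier in electronic energy above the complex of the two partners at ωB97M-V/def2-TZVP//B3LYP-D3(BJ)/def2-SVP in the gas phase that comes to 16.6 kcal/mol.

Past the transition state, the atoms to look at are again the pairs C3 with N2 and O8 with C6. 99% into the stretch of the path in which the bonds change, the electronic energy at B3LYP-D3(BJ)/def2-SVP in the gas phase stands at 30.0 kcal/mol below the complex of the two partners; C3-N2 is 1.44 Å long (bond order 1.00), O8-C6 is 1.46 Å long (0.92). At 99% of that stretch the path is not yet at its end: the energy there lies 3.7 kcal/mol above the minimum at the product end of the path. For the step as a whole, the calculation finds a reaction energy of -33.7 kcal/mol in electronic energy between the minima at the two ends of the path at B3LYP-D3(BJ)/def2-SVP in the gas phase.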